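Groups at the reacting atoms, as drawn in `[H]/N=[CH:2]\[N:4](C)[CH2:6]C>>C/[N:4]=[CH:6]/C.N=[CH2:2]`: N4 carries a methyl group and an ethyl group, C6 is the methylene carbon of that ethyl group, and C2 is the formamidine carbon, with its own hydrogen and a double bond to an imine nitrogen that bears one hydrogen. The steps of one class all share one pattern of changing bonds between the same elements; in this step a carbon-hydrogen bond forms, a carbon-hydrogen bond breaks, a carbon-nitrogen bond breaks and a carbon-nitrogen single bond becomes a double bond; the members are steps that start from one molecule, taken from two public data sets and computed anew. For the class it counts which bonds change and which of them share an atom, nothing else in the molecule; no member has more than 10 non-hydrogen atoms. The reactant is one molecule, a formamidine with N4 bonded to both C2 and C6. C6 carries a methyl group and two hydrogens, and H6 is one of those two. H6 leaves C6 and ends up on C2: C6-H6 breaks and C2-H6 forms. N4-C2 breaks as well, which splits the molecule into two, and C6-N4 rises to a double bond. At the saddle point the reacting atoms C2, N4, C6 and H6 form a ring of four atoms. Both products are imines. In one, the new double bond joins N4, with its methyl group, to C6, which now bears a methyl group and one hydrogen. The other is methanimine, where C2 has two hydrogens, the former H6 being the new one. One level throughout, B3LYP-D3(BJ)/def2-SVP, gas phase, geometries and harmonic frequencies included; in this class one molecule passes through the saddle point; each barrier is taken from the minimum at the reactant end of the path. To the electronic barrier is added the change in zero-point energy, the energy that a molecule's vibrations keep even at absolute zero. In electronic energy the barrier is 98.3 kcal/mol, with zero-point energy 92.5 kcal/mol: this step's correction comes to -5.8 kcal/mol. Four in five of 83 counted steps of the class show a correction from -5.1 kcal/mol to -3.6 kcal/mol, median -4.1 kcal/mol; this step's correction lies under that range. An estimate for a further step of the class: its electronic barrier with 4.1 kcal/mol taken off, give or take 1.0 kcal/mol; at least four counted steps in five bear that out. What the median correction gives here, 94.2 kcal/mol, misses the computed 92.5 kcal/mol by 1.7 kcal/mol: outside the margin.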